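Seeing the two structures, the forecaster thought of the trifluoromethyl ketone as a very strong acceptor on the alkene. The step drawn here, read from left to right, is a 1,3-dipolar cycloaddition of a nitrone to an alkene. In this case partner A is `[CH2:9]=[N+:1]([O-:3])CC(=O)OC`, which bears N1, O3 and C9, and partner B is `[CH2:6]=[CH:8]C(=O)C(F)(F)F`, which bears C6 and C8. N1 of partner A bears a methylene group that leads to a methyl ester, and C9 is the methylene end of the dipole. C8 of partner B carries the ketone with its trifluoromethyl group, and C6 is the terminal carbon of the alkene. The product as drawn holds a five-membered ring with nitrogen and oxygen side by side. Two bonds form, C9-C6 and O3-C8, while C9-N1 and C6-C8 each drop to a single bond.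

From the acceptor the forecaster reasoned toward the polarity of the alkene. It expected C6 to be the most electrophilic point of the double bond. It mistook the nitrone carbon C9 for the nucleophilic end, which in a nitrone is the oxygen, and so reasoned that C9 would attack C6 and that O3 would reach the substituted carbon C8 later. The forecaster therefore expected C9-C6 to be well advanced at the transition state and O3-C8 to stay long. It expected the carbon-oxygen distance to be the longer of the two.

The same acceptor also entered its thinking about the energy. The forecaster reasoned that the acceptor would narrow the gap between the filled orbital of the dipole and the empty orbital of the alkene. It expected a barrier lower than that of a plain alkene. It reasoned that the barrier should be counted from the prereactive complex, whose formation would already absorb some of the attraction. The transition state should then sit early on the path, with most of the bonding still to come. Its geometry should stand closer to the complex than to the product ring.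

The calculation locates an exo saddle point, with the ketone carbonyl group s-cis to the reacting C6-C8 double bond and with a single imaginary frequency of 371i cm-1. The carbon-carbon contact comes first among the geometric questions, and the optimised structure has C9-C6 measuring 2.04 Å at the transition state. The forecast of 2.15 Å for C9-C6 is 0.11 Å longer than the calculated value and counts as a hit. The oxygen end of the dipole comes next, with O3-C8 measuring 2.37 Å in the same structure. The forecast of 2.45 Å for O3-C8 is 0.08 Å longer than the calculated value and counts as a hit. For comparison, the finished ring has C9-C6 measuring 1.53 Å at the product end of the path and O3-C8 measuring 1.44 Å.

The energies come next. The level is ωB97M-V/def2-TZVP//B3LYP-D3(BJ)/def2-SVP in the gas phase and the energies are given in free energy (low modes after Grimme, 1 atm), unless something else is named; a barrier is counted from the complex of the two partners. The frontier orbitals of the two partners offer a first point of reference: the gap from the HOMO of partner B to the LUMO of partner A at B3LYP-D3(BJ)/def2-SVP, 7.2 eV, is larger than the gap from the HOMO of partner A to the LUMO of partner B at B3LYP-D3(BJ)/def2-SVP, 3.4 eV. Reshaping the partners for the saddle point has a price, and here the electronic distortion energy of partner A at B3LYP-D3(BJ)/def2-SVP in the gas phase, 11.7 kcal/mol, is larger than that of partner B, 8.3 kcal/mol. Opposite that price stands an electronic interaction energy of -23.0 kcal/mol between the two distorted partners at the transition state at B3LYP-D3(BJ)/def2-SVP in the gas phase. For the step itself the calculation yields a barrier in free energy (low modes after Grimme, 1 atm) above the complex of the two partners at ωB97M-V/def2-TZVP//B3LYP-D3(BJ)/def2-SVP in the gas phase that comes to 14.0 kcal/mol. The blind forecast of 19.0 kcal/mol for the barrier in free energy (low modes after Grimme, 1 atm) above the complex of the two partners at ωB97M-V/def2-TZVP//B3LYP-D3(BJ)/def2-SVP in the gas phase lies 5.0 kcal/mol over the calculated value. Beyond the saddle point the path ends with a -21.9 kcal/mol reaction energy in free energy (low modes after Grimme, 1 atm) between the minima at the two ends of the path at ωB97M-V/def2-TZVP//B3LYP-D3(BJ)/def2-SVP in the gas phase.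

What remains is the look of the saddle point in terms of its bonding. Charges are IAO charges and bond orders are Wiberg bond orders in the IAO basis, at B3LYP-D3(BJ)/def2-SVP. The two new contacts show a bond order of 0.46 for C9-C6 at the transition state and a bond order of 0.22 for O3-C8. In the two drawn double bonds the same structure has a bond order of 1.32 for C9-N1 and a bond order of 1.47 for C6-C8. At the oxygen terminus the path opens with -0.51 e on O3 at the reactant end of the path, and the saddle point shows -0.41 e on O3 at the transition state. The motion across the saddle point can be read from the imaginary mode, where C9-C6 makes up 90% of the stretching of the two forming bonds in the imaginary mode. Along the path the bonds change in one stage. As for progress, C9-C6 stands at 46% of its change in bond order at the transition state, and O3-C8 stands at 23% of its change in bond order. On average the two forming bonds stand at 35% of their change in bond order. The blind forecast that the transition state would be early holds: the saddle point is early.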